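How far apart do two calculations put the barrier of this step, and what can I carry over to the next step of its kind?

Look at the drawing and at the groups on its reacting atoms: `NC(=O)[N:4]1C[CH2:8]1>>NC(=O)[NH+:4]1C[CH-:8]1`

A hydrogen-nitrogen bond forms and a carbon-hydrogen bond breaks: this step and the other members of its class, steps that start from one molecule, taken from two public data sets and computed anew, share this pattern of bonds. For the class it counts which bonds change and which of them share an atom, nothing else in the molecule; no member has more than 9 non-hydrogen atoms.

The reactant is a neutral molecule built on a three-membered ring of one nitrogen and two carbons. Its nitrogen, N4, holds no hydrogen as drawn: its three bonds go to the two ring carbons and to the carbonyl carbon of an aminocarbonyl group, which also carries the carbonyl oxygen and an amino group. C8 is one of the two ring carbons, a methylene group bonded directly to N4, and H8 is one of its two hydrogens. C8 carries nothing beyond those two hydrogens and its two ring bonds. The reacting atoms are ring neighbours, and H8 passes from one to the other: N4-H8 forms and C8-H8 breaks. The product is drawn with four bonds at N4, which now bears the former H8 and a formal positive charge, while C8 now bears a single hydrogen and a formal negative charge.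

The geometries come from B3LYP-D3(BJ)/def2-SVP; the barriers, electronic energies in the gas phase, count from the minimum at the reactant end of the path. This step's barrier reads 70.5 kcal/mol at B3LYP/def2-SVP and 70.0 kcal/mol at B3LYP-D3(BJ)/def2-SVP, a move by -0.5 kcal/mol. The 223 steps of its class computed alike show -0.2 kcal/mol in the median for that change, eight of ten between -0.6 kcal/mol and +0.2 kcal/mol: this step lies inside that span. The class's median move is small, -0.2 kcal/mol, so it is the allowance that counts; take the barrier at B3LYP/def2-SVP of a next step computed alike and add the median of its class; the barrier at B3LYP-D3(BJ)/def2-SVP should lie within 0.4 kcal/mol of that: eight of ten or more of the counted steps lay inside. If nothing is added, this step's barrier at B3LYP/def2-SVP is 0.5 kcal/mol off the one at B3LYP-D3(BJ)/def2-SVP; the sum with the median, 70.3 kcal/mol, is 0.3 kcal/mol off, within the allowance. This step is itself among the 223 steps counted.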